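`c12[C@@H:5](C3CCCCC3)[N:4]([C:2](=[O:1])[CH2:3]NCC3(O)CCCC3)[CH2:6]Cc1cccc2`

The moving part is the bond C2-N4 of this molecule: `c12[C@@H:5](C3CCCCC3)[N:4]([C:2](=[O:1])[CH2:3]NCC3(O)CCCC3)[CH2:6]Cc1cccc2`. The carbonyl carbon C2 carries O1 and C3, and N4 sits in a ring fused to a benzene ring, with C6 on one side and C5, which bears a cyclohexyl group, on the other. The motion is a turn about the bond from carbon to nitrogen in a tertiary amide. From C3 the chain passes through a secondary amine and a methylene group to a cyclopentane ring carrying a hydroxyl group. The source of both energies and geometries is a neural network potential, OrbMol v2.

The forecaster traced the barrier mainly to the loss of donation from the nitrogen lone pair into the carbonyl, and began from the value expected for an unstrained dialkyl amide in the gas phase. The crowded branched carbon C5, with its cyclohexyl group and aryl ring, was judged to strain the planar ground state against O1 or C3, and the twisted saddle was thought to relieve part of that strain. The forecaster reasoned that the ring would turn the cyclohexyl group roughly perpendicular to the amide plane, easing the strain without removing it. At the saddle, N4 was pictured as pyramidal, with its lone pair exposed in the plane of the substituents on the carbonyl carbon, where the amine hydrogen or the distant hydroxyl could lean in and add some stabilisation. A hydrogen bond from the flexible side arm to O1 at the start was allowed to offset this a little. Weighing these effects, the forecaster settled a little below the starting value. The axis was expected to stretch towards a single link to a pyramidal nitrogen.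

Barriers count from the first minimum, as gas-phase electronic energy. The path crosses a saddle point 17.4 kcal/mol above the start. The path was traced from a single starting conformer. On the barrier the forecaster gave 15.5 kcal/mol, which is 1.9 kcal/mol too low. The end lies at 0.0 kcal/mol against the start, which counts as level.

The ring atoms bonded to N4 trace the turn. The side of O1 is held by C6 in the form it leaves and by C5 in the form it reaches. The torsion O1-C2-N4-C6 goes from about -5° in the form it leaves to 67° at the transition state and to about -175° in the form it reaches. The dihedral angle O1-C2-N4-C5 is about -165° in the form it leaves, -64° in the transition state and about -10° in the form it reaches. At the transition state C6 and C5 straddle the carbonyl plane and lean toward O1.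

The bonds at the carbonyl carbon and the geometry at N4 carry the rest of the change. The angle sum at N4 moves from 357° through about 340° in the transition state to 359°. Only one of the two ways over the top was followed. C2-O1 is 1.22 Å in the form it leaves, 1.20 Å in the transition structure and 1.23 Å in the form it reaches. C2-C3 is 1.53 Å in the form it leaves, 1.53 Å in the transition state and 1.54 Å in the form it reaches. The group joined through C2-C3 turns as well. That group holds the amine nitrogen, the methylene link and the cyclopentane ring with its hydroxyl group. The potential aims to copy ωB97M-V in def2-TZVPD. The axis itself comes last. C2-N4 measures 1.44 Å at the saddle point, against 1.37 Å in the form it leaves and 1.36 Å in the form it reaches. The forecast of 1.45 Å for the axis at the transition state proved 0.01 Å too long.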